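Look at what surrounds the reacting atoms in this step: `c1(cncnc1SCC(N(C[CH:8]=[CH2:6])c1c(cc(C(OC)=O)c[c:1]1)[N+]([O-])=O)=O)-c1c2ccccc2ccc1>>C(=O)(CSc1c(cncn1)-c1c2c(cccc2)ccc1)N1C[CH:8][CH2:6][c:1]2cc(C(OC)=O)cc([N+]([O-])=O)c12`. You have C1, the aryl carbon drawn as a radical. One of its ring neighbours carries a hydrogen, and the other carries the nitrogen. The nitro group sits on the next ring carbon beyond that nitrogen-bearing carbon, and the ester group stands on the same ring. The nitrogen bears a carbonyl group and the allyl group, whose methylene end, C6, is double-bonded to C8.

The reaction is a six-membered ring closure by an aryl radical onto an allyl group. So which bonds change? C6-C1 forms, C6-C8 becomes a single bond, and no bond breaks. Where is the radical centre in the product? On C8, as drawn.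

Two questions are open now: how close do C6 and C1 come at the transition state, and how large is the barrier?

Take the geometry first. The allyl double bond appears as C6-C8 at 1.32 Å at the path's reactant end. How far apart are the two carbons at the transition state? You find a C6-C1 length of 2.33 Å in the transition state, with C6-C8 measuring 1.35 Å at the transition state. For comparison, look at C6-C1 at 1.51 Å at the path's end and C6-C8 at 1.49 Å at the product end.

Now to the energies: barriers start from the minimum at the start of the path, in gas-phase free energy (low modes after Grimme, 298 K, 1 atm). The source of both geometries and energies is a neural network potential named OrbMol v2. How high is the climb? The calculation shows a barrier of 4.1 kcal/mol. And where does the step finish? The two sides are set apart by a reaction energy of -40.8 kcal/mol from one end of the path to the other. The path was traced from a single starting conformer. The potential imitates ωB97M-V/def2-TZVPD.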